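`C[S:3]C.C1CC[CH:9]([Cl:2])CC1`

What happens when this sulfide meets this ring chloride, and how high is the climb?

Let us begin patiently with what is drawn. S3 carries two methyl groups. The other molecule is a ring of six carbon atoms. C9 is one of those ring atoms; it bears Cl2 and one hydrogen, and a ring methylene group stands on each side of it. The step as drawn is `C[S:3]C.C1CC[CH:9]([Cl:2])CC1>>C[S+:3](C)[CH:9]1CCCCC1.[Cl-:2]`. As drawn, from left to right, this step is a bimolecular alkylation of a sulfide by an alkyl halide to a sulfonium salt. S3-C9 forms and C9-Cl2 breaks. On the right, S3 bears a formal positive charge and Cl2 stands alone as chloride.

What would one expect from these structures alone? The forecaster reasoned that S3 would push Cl2 off C9 in one continuous stage, with no intermediate. The forecaster thought that a neutral sulfide would be only a moderate nucleophile, and it reasoned that chloride on such a carbon would be only a moderate leaving group. The forecaster expected the separation of charge to cost energy. A flattened C9 in the ring should add to the barrier as well. The forecaster argued that the stretch of C9-Cl2 should run ahead of S3-C9, since a weak neutral partner should donate only loosely. The forecaster concluded that the transition state should be central.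

Now we walk along the path. What follows is electronic energy at B3LYP-D3(BJ)/ma-def2-SVP (with p functions on hydrogen) in a conductor-like polarizable continuum model of acetonitrile wherever nothing else is named, with each barrier counted from the complex of the two partners; the geometries were optimised in that medium too. For the bonds, bond orders are Wiberg bond orders in the IAO basis and charges are IAO charges. Take S3-C9 and C9-Cl2: 2% into the stretch of the path in which the bonds change, the electronic energy at B3LYP-D3(BJ)/ma-def2-SVP (with p functions on hydrogen) in a conductor-like polarizable continuum model of acetonitrile stands at 5.6 kcal/mol above the complex of the two partners; S3-C9 is 3.18 Å long (bond order 0.01), C9-Cl2 is 2.04 Å long (0.80).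

Where does the transition state lie? The transition state lies at 47% of the stretch of the path in which the bonds change. The blind forecast that the transition state would be central holds: judged by how far the bond changes have come, the transition state is central.

How high is that saddle point? The climb to it comes out as a 19.0 kcal/mol barrier in electronic energy above the complex of the two partners at B3LYP-D3(BJ)/ma-def2-SVP (with p functions on hydrogen) in a conductor-like polarizable continuum model of acetonitrile. Beside it stands a 27.9 kcal/mol barrier in electronic energy above the complex of the two partners at ωB97M-V/def2-TZVP//B3LYP-D3(BJ)/ma-def2-SVP (with p functions on hydrogen) in a conductor-like polarizable continuum model of acetonitrile. On the height, the blind forecast of 25.0 kcal/mol for the barrier in electronic energy above the complex of the two partners at B3LYP-D3(BJ)/ma-def2-SVP (with p functions on hydrogen) in a conductor-like polarizable continuum model of acetonitrile lies 6.0 kcal/mol over the calculated value.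

Do the two bonds change together or one after the other? The blind forecast that C9-Cl2 would change before S3-C9 along the path holds: along the path S3-C9 lags behind C9-Cl2. In numbers, C9-Cl2 is half changed at 33% of the stretch of the path in which the bonds change, and S3-C9 is half changed at 60% of that stretch.

As for the shape of the path, the blind forecast that the path would run in one stage holds: the path has a single stage.

Look once more at S3-C9 and C9-Cl2: 97% into the stretch of the path in which the bonds change, the electronic energy at B3LYP-D3(BJ)/ma-def2-SVP (with p functions on hydrogen) in a conductor-like polarizable continuum model of acetonitrile stands at 4.5 kcal/mol above the complex of the two partners; S3-C9 is 2.05 Å long (bond order 0.83), C9-Cl2 is 3.16 Å long (0.03). At 97% of that stretch the path is not yet at its end: the energy there lies 13.7 kcal/mol above the minimum at the product end of the path. The calculation gives a -9.2 kcal/mol reaction energy in electronic energy between the minima at the two ends of the path at B3LYP-D3(BJ)/ma-def2-SVP (with p functions on hydrogen) in a conductor-like polarizable continuum model of acetonitrile.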